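`C[c:5]1[nH][c:6](=O)[nH:3][c:8]1N`

Two bonds are redrawn between reactant and product: C6-C5 forms and N3-C6 breaks. The reactant is `C[c:5]1[nH][c:6](=O)[nH:3][c:8]1N`, a ring of five atoms in which the carbonyl carbon C6 is held between two ring nitrogens, one of them N3. C5 bears the methyl group and C8 bears the amino group, and these two carbons are neighbours in the ring.

The product is `[H]/[N:3]=[C:8](\N)[C@@:5]1(C)N[C:6]1=O`. Here C6 is bonded to C5, so a ring of three atoms has closed: C5, C6 and the nitrogen that was joined to both of them from the start. N3 is cut loose from the carbonyl carbon and stays on C8, outside the small ring, drawn with a double bond to it. The reacting atoms N3, C6, C5 and C8 make up a ring of four atoms at the transition state.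

What is open? Where on the path does the transition state lie, how high is it, and do the two bonds change together or one after the other?

To speak of how much of a bond is present, a measure is needed: bond orders are Wiberg bond orders in the IAO basis. The energies need a convention as well: energies are given in electronic energy at B3LYP-D3(BJ)/def2-SVP in the gas phase, unless something else is named, and a barrier is counted from the minimum at the reactant end of the path.

Where is the top of the path, and where does C6 stand there between the nitrogen it leaves and the carbon it joins? The calculation finds that at 60% of the stretch of the path in which the bonds change the electronic energy at B3LYP-D3(BJ)/def2-SVP in the gas phase is 74.9 kcal/mol above the minimum at the reactant end of the path, with C6-C5 at 1.87 Å (bond order 0.38), N3-C6 at 2.03 Å (0.33).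

How high is that as a barrier? The calculation gives a barrier of 74.9 kcal/mol in electronic energy above the minimum at the reactant end of the path at B3LYP-D3(BJ)/def2-SVP in the gas phase. On the same geometries, the second method gives a barrier of 74.2 kcal/mol in electronic energy above the minimum at the reactant end of the path at ωB97M-V/def2-TZVP//B3LYP-D3(BJ)/def2-SVP in the gas phase.

What does the molecule look like at the product end of the stretch? The things to look at are the length of the closing side of the small ring and the distance that now separates N3 from the carbonyl carbon. The calculation finds that at 98% of the stretch of the path in which the bonds change the electronic energy at B3LYP-D3(BJ)/def2-SVP in the gas phase is 55.8 kcal/mol above the minimum at the reactant end of the path, with C6-C5 at 1.56 Å (bond order 0.80), N3-C6 at 2.42 Å (0.05).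

That leaves the question of sequence. Do the making and the breaking go together, or one after the other? The calculation finds that along the path C6-C5 lags behind N3-C6.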